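I start with the groups on the reacting atoms in this drawing: `C/[N+:8]([CH2-:1])=[CH:4]\C.CS[C:5]#[C:9]C>>CS[C:5]1=[C:9](C)[CH2:1][N:8](C)[C@H:4]1C`. C1 is a bare methylene end with a negative charge drawn on it. N8 carries a positive charge and a methyl group, and C4, joined to N8 by a double bond, carries a methyl group and one hydrogen. On the other molecule, C5 and C9 are the two ends of a triple bond; C5 bears a methylthio group and C9 bears a methyl group.

The step drawn here, read from left to right, is a 1,3-dipolar cycloaddition of an azomethine ylide to an alkyne. Partner A is `[CH2-:1]/[N+:8](C)=[CH:4]/C`, which bears C1, C4 and N8, and partner B is `C[C:9]#[C:5]SC`, which bears C5 and C9.

To get from left to right, two bonds form: C4-C5 and C1-C9. C4-N8 drops to a single bond. C5-C9 is drawn as a triple bond on the left and as a double bond on the right. The product is drawn with a ring of five atoms, and the methylthio group and all three methyl groups stay on it.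

The forecaster reasoned from these structures alone. The forecaster reasoned that C1 was the open carbanion-like end and that C9 carried only a methyl group. That contact should be the favoured one. It mistakenly expected the lone pair on sulfur to make C5 less electrophilic, when that lone pair mainly enriches the far carbon, C9; it also expected the methyl group on C4 to get in the way. C1-C9 should therefore be the shorter bond at the transition state and the further along of the two. It guessed a separate distance for each. It reasoned that the alkyne had no acceptor group to activate it. It thought that the linear alkyne had to bend at both ends. Both points should push the barrier up. It guessed a figure for the barrier from these two points.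

At the transition state the reacting atoms form a ring of five atoms. The optimised structure has lengths of 2.71 Å for C4-C5 and 2.53 Å for C1-C9 at the transition state. Scale comes from the product end of the path, with a C4-C5 distance of 1.53 Å at the product end of the path and a C1-C9 distance of 1.52 Å. For C4-C5, the blind forecast of 2.45 Å for C4-C5 at the transition state came out 0.26 Å too short. The forecast of 2.20 Å for C1-C9 came out 0.33 Å too short.

Bond orders are Wiberg bond orders in the IAO basis and charges are IAO charges, at B3LYP-D3(BJ)/def2-SVP. How far has each new bond come at this point? The calculation assigns a C4-C5 bond order of 0.12 at the transition state and a C1-C9 bond order of 0.17. C4-C5 has made 11% of its change in bond order, and C1-C9 has made 15% of its change in bond order. On the progress of the two contacts: the blind forecast that C1-C9 would be further along than C4-C5 at the transition state does not hold: at the transition state, C1-C9 and C4-C5 are about equally far along. The bonds of the old skeleton stand at a C4-N8 bond order of 1.37 at the transition state, a C5-C9 bond order of 2.54 and a C1-N8 bond order of 1.33. Where does that put the saddle point on the path? The transition state is early, and the path runs in one stage.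

Which partner gives up electrons on the way in? Partner A has given up 0.15 e of charge at the transition state, and partner B has taken up 0.15 e of charge at the transition state.

Now the energies. Barriers are counted from the separated molecules; unless something else is named they are given in electronic energy, in the gas phase, at M06-2X/def2-TZVP//B3LYP-D3(BJ)/def2-SVP. What does it cost to bend each partner into shape? The electronic distortion energy of partner A at B3LYP-D3(BJ)/def2-SVP in the gas phase, 2.5 kcal/mol, is smaller than that of partner B, 4.9 kcal/mol. Against that bill stands an electronic interaction energy of -13.3 kcal/mol between the two distorted partners at the transition state at B3LYP-D3(BJ)/def2-SVP in the gas phase.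

How high is the climb? The calculation arrives at a barrier in electronic energy above the separated molecules at M06-2X/def2-TZVP//B3LYP-D3(BJ)/def2-SVP in the gas phase that comes to -3.1 kcal/mol. Beside it stands a barrier in electronic energy above the complex of the two partners at M06-2X/def2-TZVP//B3LYP-D3(BJ)/def2-SVP in the gas phase that comes to 2.6 kcal/mol. Counted from the separated molecules this barrier is negative: the two first bind to a complex 5.7 kcal/mol below them, and the saddle point still lies below where they started. The blind forecast of 14.0 kcal/mol for the barrier in electronic energy above the separated molecules at M06-2X/def2-TZVP//B3LYP-D3(BJ)/def2-SVP in the gas phase came out 17.1 kcal/mol too high.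

Where does the step end? The path closes with a reaction energy of -86.2 kcal/mol in electronic energy between the separate, relaxed molecules of the two sides at M06-2X/def2-TZVP//B3LYP-D3(BJ)/def2-SVP in the gas phase.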